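Bonds to make and break in `C1C[N+:7]([O-:2])=[CH:3]C1.c1cc(C[C:6]#[CH:8])co1>>c1cc(C[C:6]2=[CH:8][C@H:3]3CCC[N:7]3[O:2]2)co1`: C3-C8 and O2-C6 form, and nothing is drawn as breaking outright. On the left, `[O-:2][N+:7]1=[CH:3]CCC1` is a five-membered ring in which N7 carries a positive formal charge, O2 is bonded to N7 with a negative formal charge, and C3 is double-bonded to N7. The partner `[CH:8]#[C:6]Cc1ccoc1` ends in a triple bond: C8 is the terminal carbon with its hydrogen, and C6 carries the methylene link to the furan ring. C3 pairs with C8 and O2 pairs with C6, so C3-N7 drops to a single bond and C8-C6 goes from triple to double. The product `[CH:8]1=[C:6](Cc2ccoc2)[O:2][N:7]2CCC[C@H:3]12` has a new five-membered ring made of O2, N7, C3, C8 and C6, fused to the old ring along C3-N7.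

As drawn, from left to right, this step is a 1,3-dipolar cycloaddition of a nitrone to an alkyne.

At the saddle point the reacting atoms form a ring of five atoms. That saddle point and the minima on both sides were optimised at B3LYP-D3(BJ)/def2-SVP in the gas phase, and every other level in these notes is a single point on those geometries. Open questions: how high is the barrier at the geometry's own level? What does each other level give for this one saddle point? What happens to the reaction energy from level to level? How far, and in which direction, does each barrier stand from the starting number?

Convention for these notes: unless something else is named, barriers are counted from the separated molecules and given in electronic energy, in the gas phase, at B3LYP-D3(BJ)/def2-SVP. The starting number is a barrier that comes to 5.4 kcal/mol in electronic energy above the separated molecules at B3LYP-D3(BJ)/def2-SVP in the gas phase. Now the single points, one name at a time. The calculation arrives at a barrier that comes to 12.6 kcal/mol in electronic energy above the separated molecules at B3LYP/6-31G(d)//B3LYP-D3(BJ)/def2-SVP in the gas phase. Next in line stands a barrier that comes to 11.0 kcal/mol in electronic energy above the separated molecules at B3LYP-D3(BJ)/def2-TZVP//B3LYP-D3(BJ)/def2-SVP in the gas phase. Another name on those same geometries brings a barrier that comes to 9.1 kcal/mol in electronic energy above the separated molecules at PBE0-D3(BJ)/def2-TZVP//B3LYP-D3(BJ)/def2-SVP in the gas phase. The last one on my list comes out with a barrier that comes to 13.3 kcal/mol in electronic energy above the separated molecules at ωB97X-D/def2-TZVP//B3LYP-D3(BJ)/def2-SVP in the gas phase.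

Now the reaction energies, for the step from the two molecules on the left to the fused ring on the right. The geometry's own level has a reaction energy of -51.9 kcal/mol in electronic energy between the separate, relaxed molecules of the two sides at B3LYP-D3(BJ)/def2-SVP in the gas phase. The list continues with a reaction energy of -46.9 kcal/mol in electronic energy between the separate, relaxed molecules of the two sides at B3LYP/6-31G(d)//B3LYP-D3(BJ)/def2-SVP in the gas phase. After that I have a reaction energy of -43.9 kcal/mol in electronic energy between the separate, relaxed molecules of the two sides at B3LYP-D3(BJ)/def2-TZVP//B3LYP-D3(BJ)/def2-SVP in the gas phase. The next entry in my notes is a reaction energy of -52.5 kcal/mol in electronic energy between the separate, relaxed molecules of the two sides at PBE0-D3(BJ)/def2-TZVP//B3LYP-D3(BJ)/def2-SVP in the gas phase. The list closes with a reaction energy of -49.3 kcal/mol in electronic energy between the separate, relaxed molecules of the two sides at ωB97X-D/def2-TZVP//B3LYP-D3(BJ)/def2-SVP in the gas phase.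

Last come the shifts in the barrier against the starting number, taken in the same sequence. From the top: in electronic energy in the gas phase, the change from B3LYP-D3(BJ)/def2-SVP to B3LYP/6-31G(d)//B3LYP-D3(BJ)/def2-SVP raises the barrier, counted from the separated molecules, by 7.2 kcal/mol. Next in that sequence, in electronic energy in the gas phase, the change from B3LYP-D3(BJ)/def2-SVP to B3LYP-D3(BJ)/def2-TZVP//B3LYP-D3(BJ)/def2-SVP raises the barrier, counted from the separated molecules, by 5.6 kcal/mol. Then, in electronic energy in the gas phase, the change from B3LYP-D3(BJ)/def2-SVP to PBE0-D3(BJ)/def2-TZVP//B3LYP-D3(BJ)/def2-SVP raises the barrier, counted from the separated molecules, by 3.7 kcal/mol. And to close the sequence, in electronic energy in the gas phase, the change from B3LYP-D3(BJ)/def2-SVP to ωB97X-D/def2-TZVP//B3LYP-D3(BJ)/def2-SVP raises the barrier, counted from the separated molecules, by 7.9 kcal/mol.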